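Look at what sits on the reacting atoms in the nitrile oxide `N#Cc1cccc([C:6]#[N+:5][O-:9])c1` and the alkyne `CO[C:3]#[CH:1]`. In the nitrile oxide, C6 carries an aryl ring with a cyano group at the meta position, and it is joined through N5 to the terminal oxygen O9, which carries nothing else. In the alkyne, C3 carries the methoxy group, and C1 at the other end of the triple bond carries only a hydrogen. Each partner offers two ends, so they can meet in two ways, and either way a five-membered ring closes. On the substituted carbon at carbon path, C6-C3 and O9-C1 form and the product is `CO[c:3]1[cH:1][o:9][n:5][c:6]1-c1cccc(C#N)c1`, with C3 bonded to C6. On the substituted carbon at oxygen path, C6-C1 and O9-C3 form and the product is `CO[c:3]1[cH:1][c:6](-c2cccc(C#N)c2)[n:5][o:9]1`, with C3 bonded to O9. On both paths the methoxy group and the aryl ring stay on the carbons that carry them now, and what changes is which ends are joined.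

The forecaster reasoned that the methoxy oxygen would push electron density out to the remote carbon C1. It reasoned that C6 would be the electrophilic end of the dipole and O9 the nucleophilic end. The forecaster expected that the best match would join C6 to C1 and O9 to C3. The forecaster thought that this pairing would also keep the aryl-bearing carbon and the methoxy-bearing carbon apart in the ring. The forecaster argued that the substituted carbon at oxygen path would have the lower barrier. It reasoned that the strong polarization of the alkyne should open a clear gap between the two barriers.

The level is ωB97M-V/def2-TZVP//B3LYP-D3(BJ)/def2-SVP in the gas phase and the energies are given in electronic energy, unless something else is named; a barrier is counted from the separated molecules. The blind forecast that the substituted carbon at oxygen path would have the lower barrier holds: the barrier in electronic energy above the separated molecules at ωB97M-V/def2-TZVP//B3LYP-D3(BJ)/def2-SVP in the gas phase on the substituted carbon at carbon path, 15.1 kcal/mol, is higher than that on the substituted carbon at oxygen path, 13.1 kcal/mol. As for the size of the gap, the blind forecast of 3.5 kcal/mol for the gap by which the substituted carbon at oxygen path would lie below the other, both barriers taken in electronic energy above the separated molecules at ωB97M-V/def2-TZVP//B3LYP-D3(BJ)/def2-SVP in the gas phase, came out 1.5 kcal/mol too large, which counts as a hit.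

Next, a look at the two saddle points themselves, where the five reacting atoms C6, N5, O9, C1 and C3 stand in a ring on both paths. Two bonds are being made on each, and the useful questions are how long they still are and how far each has come. The bond orders are of Wiberg's kind, in the IAO basis, at B3LYP-D3(BJ)/def2-SVP. On the path that joins C6 to C3, the calculation finds C6-C3 at 2.25 Å and O9-C1 at 2.33 Å at the transition state of the substituted carbon at carbon path. C6-C3 has covered 22% of the way to its product bond order, and O9-C1 has covered 18% of the way to its product bond order.

With the ends swapped, the optimised structure of the other path has C6-C1 at 2.16 Å and O9-C3 at 2.76 Å at the transition state of the substituted carbon at oxygen path. C6-C1 has covered 23% of the way to its product bond order, and O9-C3 has covered 10% of the way to its product bond order.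

Setting the two paths side by side, the substituted carbon at oxygen path is favoured over the substituted carbon at carbon path, of the paths computed. The barrier in electronic energy above the separated molecules at ωB97M-V/def2-TZVP//B3LYP-D3(BJ)/def2-SVP in the gas phase of the substituted carbon at oxygen path lies 2.0 kcal/mol below that of the substituted carbon at carbon path. The transition state is early in both paths.

Past the saddle points lie the two isoxazole rings drawn at the start. The reaction energy in electronic energy between the separate, relaxed molecules of the two sides at ωB97M-V/def2-TZVP//B3LYP-D3(BJ)/def2-SVP in the gas phase on the substituted carbon at oxygen path, -96.6 kcal/mol, is lower than that on the substituted carbon at carbon path, -89.3 kcal/mol.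

There is a second pair of barriers to read. The barrier in electronic energy above the separated molecules at B3LYP-D3(BJ)/def2-SVP in the gas phase on the substituted carbon at oxygen path, 7.5 kcal/mol, is lower than that on the substituted carbon at carbon path, 10.2 kcal/mol.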